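One bond has to be made and one broken in `c1ccc(C[C:9]([CH2:5][O:2][CH:1]=[CH2:6])=[CH2:4])cc1>>c1ccc(C[C:9](=[CH2:5])[CH2:4][CH2:6][CH:1]=[O:2])cc1`: C6-C4 forms and O2-C5 breaks. The reactant, `[CH2:6]=[CH:1][O:2][CH2:5][C:9](=[CH2:4])Cc1ccccc1`, is an allyl vinyl ether, and the step is a Claisen rearrangement. O2 is the ether oxygen and holds two carbons. One is C1, the inner carbon of the vinyl group, which carries the terminal methylene C6 through a double bond. The other is C5, the methylene of the allyl group, which is joined to C9. C9 in turn carries the terminal methylene C4 through a double bond, and also the benzyl group through a single bond. Read along the backbone, the atoms run C6, C1, O2, C5, C9, C4: a chain of six atoms and five bonds, with a double bond at each end and O2-C5 as the middle bond. C6 and C4 are the two ends of this chain, and they are the carbons that have to meet. The other four bonds of the chain change in the same step. C1-O2 rises to a double bond, which turns the ether oxygen into the oxygen of an aldehyde group. C6-C1 drops to a single bond. C5-C9 rises to a double bond, so C5 becomes a terminal methylene on C9. C9-C4 drops to a single bond. The product, `[CH2:5]=[C:9]([CH2:4][CH2:6][CH:1]=[O:2])Cc1ccccc1`, is an open-chain aldehyde: C1 bears O2 and a hydrogen, C6 and C4 are two methylene groups in a row between C1 and C9, and C9 keeps the benzyl group. No bond of the benzyl group changes. At the saddle point the reacting atoms form a ring of six atoms, C6, C1, O2, C5, C9 and C4, and the ring is a boat.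

No structure was relaxed in a solvent: each number there rests on single points at the gas-phase geometries and is set against the gas phase; energies are electronic, at B3LYP-D3(BJ)/def2-SVP, the barrier counted from the minimum at the reactant end of the path; 0.5 kcal/mol or less counts as about the same. The calculation gives a barrier of 31.6 kcal/mol in the gas phase. Acetonitrile lowers the barrier by 1.4 kcal/mol in the conductor-like model and lowers it by 1.3 kcal/mol in SMD. Toluene lowers the barrier by 0.7 kcal/mol in the conductor-like model and lowers it by 0.9 kcal/mol in SMD. Of the two solvents in the conductor-like model, acetonitrile gives the lower barrier, by 0.7 kcal/mol. By charge is meant the IAO charge. The labelled atoms are C6, C1, O2, C5, C9 and C4 of the chain as drawn, and at them C6-C4 forms, O2-C5 breaks, C1-O2 rises to a double bond, C5-C9 rises to a double bond, C6-C1 drops to a single bond and C9-C4 drops to a single bond. At the transition state the labelled atoms bear about as much charge, signs aside, as at the reactant end of the path: within 0.10 e. Of every 100 of the 8,461 steps computed alike whose labelled atoms bear about as much charge, signs aside, at the transition state, within 0.10 e, acetonitrile in the conductor-like model lowers the barrier in 54, leaves it about the same in 33 and raises it in 13: this step is one of the 54 with the lower barrier; in SMD acetonitrile lowers this step's barrier.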